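`CC(=O)O[C@H:1]1[CH2:7][CH:5]=[N:3]1`

C7-C1, C7-C5, N3-C1 and C5-N3 are the four bonds at stake in `CC(=O)O[C@H:1]1[CH2:7][CH:5]=[N:3]1>>CC(=O)O/[CH:1]=[N:3]/[CH:5]=[CH2:7]`. As drawn, from left to right, this step is a four-electron ring opening of a 1-azetine. Read from the drawing, C7-C1 breaks. N3-C1 rises to a double bond, C7-C5 rises to a double bond, and C5-N3 drops to a single bond.

What stands around these bonds? The reactant is drawn with a four-membered ring. An acetyloxy group sits on C1, and C7 is a methylene carbon joined to both C1 and C5. The product is an open chain, with the acetyloxy group still on C1.

A careful reader will want some things settled before asking about any energy. How long has C7-C1 become at the transition state? How far have the other three bonds moved by then? Begin with the distance: the optimised structures show a C7-C1 distance of 1.55 Å at the reactant end of the path and a C7-C1 distance of 2.07 Å at the transition state.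

A distance alone leaves open how much bond remains. Here the charges are IAO charges and the bond orders are of Wiberg's kind, in the IAO basis, at B3LYP-D3(BJ)/def2-SVP. The calculation has C7-C1 with a bond order of 0.55 at the transition state and N3-C1 with a bond order of 1.30. The other two bonds show C7-C5 with a bond order of 1.35 and C5-N3 with a bond order of 1.57. How much of its journey has the breaking bond covered? C7-C1 has made 46% of its change in bond order.

What of the charge at the two ends of C7-C1 as the bond stretches? One end shows C7 with a charge of -0.30 e at the reactant end of the path and C7 with a charge of -0.36 e at the transition state. The other end shows C1 with a charge of 0.19 e at the reactant end of the path and C1 with a charge of 0.21 e at the transition state.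

Where between reactant and product does this structure lie, and does the path pause on the way? The saddle point is central, and the path has a single stage.

Only the energies remain to be asked about. Unless something else is named, an energy here is an electronic energy with zero-point energy at ωB97M-V/def2-TZVP on geometries from B3LYP-D3(BJ)/def2-SVP in the gas phase, and a barrier is counted from the minimum at the reactant end of the path. How high is the climb to this structure? The computed answer is a barrier in electronic energy with zero-point energy above the minimum at the reactant end of the path at ωB97M-V/def2-TZVP//B3LYP-D3(BJ)/def2-SVP in the gas phase that comes to 27.4 kcal/mol. Where does the step end? The calculation closes it with a reaction energy of -8.4 kcal/mol in electronic energy with zero-point energy between the minima at the two ends of the path at ωB97M-V/def2-TZVP//B3LYP-D3(BJ)/def2-SVP in the gas phase.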